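What exactly changes in this molecule when it reacts, and how high is its barrier?

Let us start with the drawing: `C1COC([C:7]([CH2:3][CH2:5][CH:8]=[CH2:4])=[CH2:2])O1>>C1COC([C:7](=[CH2:3])[CH2:2][CH2:4][CH:8]=[CH2:5])O1`. Look at what sits on the reacting atoms. C7 carries a dioxolane ring, joined through the ring carbon that stands between the two oxygens. That ring has five atoms, two oxygens and three carbons, and none of its bonds changes in this step. C7 bears no hydrogen and C8 bears one. C2 and C4 are terminal methylene ends, and C3 and C5 are methylene groups inside the chain.

As drawn, from left to right, this step is a Cope rearrangement.

Now walk along the chain of the reactant, `C=CCCC(=C)C1OCCO1`. C2 is double-bonded to C7, C7 is singly bonded to C3, C3 to C5 and C5 to C8, and C8 is double-bonded to C4. The molecule is a diene, with its two carbon-carbon double bonds kept apart by C3 and C5. In the step, C5-C3 breaks and C4-C2 forms. C7-C2 drops to a single bond, and C4-C8 drops to a single bond. C3-C7 rises to a double bond, and C8-C5 rises to a double bond. At the transition state the reacting atoms form a ring of six atoms, in a chair.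

The product, `C=CCCC(=C)C1OCCO1`, has C2 and C4 as its new linked pair of methylene groups, with C3 now the methylene end on C7 and C5 the methylene end on C8. Without its labels, the product is the very structure of the reactant.

Electronic energies in the gas phase, barriers from the reactant at its lowest located minimum; both levels on geometries from B3LYP-D3(BJ)/def2-SVP. This step's barrier is 35.2 kcal/mol at M06-2X/def2-TZVP and 37.1 kcal/mol at ωB97M-V/def2-TZVP: it moves by +1.9 kcal/mol. Its class, 506 steps computed alike, has a median of +2.2 kcal/mol for that change, with eight of ten from +1.8 kcal/mol to +2.8 kcal/mol: this step lies inside that span. A next step of this class computed alike: its barrier at M06-2X/def2-TZVP plus the class's median, give or take 0.6 kcal/mol, is what to expect at ωB97M-V/def2-TZVP: it held in eight of ten or more of these steps. This step's own sum, 37.4 kcal/mol, misses its barrier at ωB97M-V/def2-TZVP by 0.3 kcal/mol: within the allowance.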